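A: The forecaster saw the drawn structures, the list of bonds that change, the method and the medium. It saw no energy, no length and no bond order. The reactant is `C/C=C(O)\C(C)=C\N` and the product is `CC1=C(O)C(C)C1N`.

B: What do the drawings alone say?

A: With labels the step is `C/[CH:1]=[C:3](O)\[C:6](C)=[CH:2]\N>>C[CH:1]1[C:3](O)=[C:6](C)[CH:2]1N`. C1 carries a methyl group, C3 the hydroxyl group, C6 a methyl group and C2 the amino group. The chain runs from C1 over C3 and C6 to C2, so joining its two ends closes a ring of four carbon atoms. C2-C1 forms. C3-C1 drops to a single bond, C3-C6 rises to a double bond, and C6-C2 drops to a single bond.

B: How did the forecaster argue toward a barrier?

A: The forecaster reasoned that closing a four-membered ring would be demanding. It reasoned that the ring product should be costly while the open chain should keep its conjugation. The forecaster thought the amino group on C2 would feed electron density into the breaking pi system and ease the twisting of that end. It expected the hydroxyl group to neither help nor hinder, and it expected the methyl groups to matter little electronically. The barrier was therefore expected somewhat below that of an unsubstituted closure.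

B: And the geometry?

A: The forecaster reasoned that the two ends would still be largely trigonal at the saddle point, so that the new bond should be long there. It judged that such a distance would lie near the middle between the open chain and the ring, and its guess for the position was central.

B: Then the geometry of the calculation.

A: The path runs in one stage. The saddle point has a single imaginary frequency of 408i cm-1, and it shows C2-C1 measuring 2.21 Å at the transition state. In the ring the calculation gives C2-C1 measuring 1.60 Å at the product end of the path.

B: How far along is the bonding?

A: A word on terms: by bond order is meant the Wiberg bond order in the IAO basis, by charge the IAO charge, at B3LYP-D3(BJ)/def2-SVP. The calculation gives a C2-C1 bond order of 0.46 at the transition state, and C2-C1 has covered 48% of the way to its product bond order. Around the ring it gives a C3-C1 bond order of 1.27, a C3-C6 bond order of 1.48 and a C6-C2 bond order of 1.22.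

B: Now the energies. On what footing?

A: For these, the level is ωB97M-V/def2-TZVP//B3LYP-D3(BJ)/def2-SVP in the gas phase and the energies are given in electronic energy, unless something else is named; a barrier is counted from the minimum at the reactant end of the path. The calculation gives a 35.7 kcal/mol barrier in electronic energy above the minimum at the reactant end of the path at ωB97M-V/def2-TZVP//B3LYP-D3(BJ)/def2-SVP in the gas phase. For the step as a whole it gives a reaction energy of 5.6 kcal/mol in electronic energy between the minima at the two ends of the path at ωB97M-V/def2-TZVP//B3LYP-D3(BJ)/def2-SVP in the gas phase.

B: Take the guesses one at a time. The height?

A: On the height, the blind forecast of 36.0 kcal/mol for the barrier in electronic energy above the minimum at the reactant end of the path at ωB97M-V/def2-TZVP//B3LYP-D3(BJ)/def2-SVP in the gas phase came out 0.3 kcal/mol too high, which counts as a hit.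

B: The new bond?

A: On its length, the blind forecast of 2.15 Å for C2-C1 at the transition state came out 0.06 Å too short, which counts as a hit.

B: And where the saddle point lies?

A: On that point, the blind forecast that the transition state would be central holds: the saddle point is central.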